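I take the step as drawn: `c1ccc(-c2ncc3c(n2)C[N@+:8]([CH2:3][CH:2]=[CH2:1])([O-:7])CC3)cc1>>c1c2c(nc(n1)-c1ccccc1)C[N:8](CC2)[O:7][CH2:1][CH:2]=[CH2:3]`. At first sight of these structures, the forecaster reasoned that the charged nitrogen-oxygen dipole would collapse into a neutral product. Read left to right, the step is a [2,3]-sigmatropic shift of an N-allyl amine oxide.

I read the drawing myself now. In the reactant, N8 carries a positive formal charge and O7 a negative one. N8 sits in a six-membered ring and bears the allyl group through C3. In the product, O7 is bonded to C1, and N8 is neutral. So C1-O7 forms and C3-N8 breaks. C2-C3 becomes double, and C1-C2 drops to a single bond. That is my reading of the bonds. I commit to it.

Back to the forecaster and its estimate. The forecaster reasoned that neutralising the charges should give a large driving force. It concluded that the transition state should come early. The forecaster judged that the fused ring and the phenyl group would matter only slightly. It also judged that the six-membered ring would leave the allyl group free to reach the oxygen. A real cost should remain, because the cyclic array would be tight and the carbon-nitrogen bond would have to stretch. The forecaster weighed these points and committed to one figure for the barrier. For the lengths, it reasoned that C1-O7 should stay long at an early transition state. It thought that C3-N8 would be weak beside the cationic nitrogen and should be clearly stretched.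

Now I turn to the calculation. The origin of energies and structures is OrbMol v2 (a neural network potential). Barriers start from the path's first minimum, in gas-phase electronic energy, if nothing else is said.

I want the energy balance of the step. It comes out as a reaction energy of -11.7 kcal/mol between the two end minima. Next, the climb. The computation gives a barrier of 22.3 kcal/mol. The blind guess of 17.0 kcal/mol for the barrier was 5.3 kcal/mol too low. The path was followed from a single starting conformer.

How far has each bond changed at the saddle point? GFN2-xTB supplied the bond orders, of Wiberg's kind. For the two bonds that are made and broken, I find a C1-O7 bond order of 0.46 at the transition state and a C3-N8 bond order of 0.37. The allyl carbons show a C2-C3 bond order of 1.47 and a C1-C2 bond order of 1.41. These bond orders put the transition state later than the early one that the forecaster expected.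

Now the lengths, one bond at a time. The bond that forms comes to C1-O7 at 1.42 Å at the product end of the path. Beside that I set C1-O7 at 1.92 Å at the saddle point. The guess of 2.10 Å for C1-O7 was 0.18 Å too long.

One bond remains, the one that breaks. Its length is C3-N8 at 1.51 Å in the path's first minimum. Beside that I set C3-N8 at 1.97 Å in the transition structure. The forecast of 1.95 Å for C3-N8 ended up 0.02 Å too short. The potential imitates ωB97M-V with def2-TZVPD. A fit to DFT on like steps lowered the energy of the saddle point by three tenths of a kcal/mol.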